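Look at what sits on the reacting atoms in this reaction: `CS(=O)(=O)[N:3]=[N+:8]=[N-:1].C[C:4]#[C:9]c1cccc(C#N)c1>>CS(=O)(=O)[n:3]1[n:8][n:1][c:4](C)[c:9]1-c1cccc(C#N)c1`. What do you see on N3? A methylsulfonyl group, joined to N3 through sulfur, with two oxygens and a methyl group on that sulfur. Now walk along the azide chain. N8, in the middle, carries the formal plus charge and no substituent. N1, at the far end of the chain, carries the formal minus charge and no substituent either. And the alkyne `C[C:4]#[C:9]c1cccc(C#N)c1`? Its two reacting carbons are C4 and C9. C4 bears a methyl group. C9 bears a benzene ring, and that ring has a cyano group at the meta position, with one ring carbon between the carbon bonded to C9 and the carbon holding the cyano group.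

The step drawn here, read from left to right, is a 1,3-dipolar cycloaddition of an azide to an alkyne.

Which bonds form, then? Two, and you can read both from the labels. N3 bonds to C9, and N1 bonds to C4. N3-C9 joins the sulfonyl-bearing nitrogen to the carbon that holds the benzene ring. N1-C4 joins the negatively charged end of the azide to the carbon that holds the methyl group. Does anything break as drawn? No bond does. C9-C4 is drawn as a triple bond in the alkyne and appears as a ring bond in the product. N3-N8 and N8-N1 are drawn as double bonds in the azide and also appear as ring bonds in the product.

What comes out? The product `C[c:4]1[n:1][n:8][n:3](S(C)(=O)=O)[c:9]1-c1cccc(C#N)c1` is a triazole, a five-membered ring of three nitrogens and two carbons. Go round it and you meet each group again. N3 keeps the methylsulfonyl group, and its ring neighbour C9 keeps the benzene ring with its cyano group. C4 keeps the methyl group, and N1 and N8 carry no substituent. The cyano group is the same on both sides of the arrow, and so is the methylsulfonyl group.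

Counted from the complex of the two partners, the energies are electronic, at B3LYP-D3(BJ)/def2-SVP in the gas phase; how far a bond has come is measured by the share made of its change in Wiberg bond order from end to end of the path. 25.3 kcal/mol up to the saddle point, -53.7 kcal/mol from end to end of the path. The saddle point has N3-C9 at 2.26 Å (bond order 0.23) and N1-C4 at 2.08 Å (bond order 0.34). There the two forming bonds have come 22% of their way on the mean; in its class, 145 steps computed alike, the median is 22% and eight of ten lie between 21% and 24%: this step lies at that median. Up to a reaction energy of -66.6 kcal/mol, their median, these steps make up the more downhill half, with saddle points at a median of 21%; the other half at 22%: in this class the two halves do not part clearly; this step is of the less downhill half. From class to class: of the 87 classes computed alike, the third whose median reaction energies are the most downhill (-107.9 kcal/mol to -31.5 kcal/mol) has its classes' saddle points at a median of 27%, the middle third 39%, the third at the uphill end (-9.5 kcal/mol to +39.7 kcal/mol) 51%; this step's class, at -66.6 kcal/mol, is of the first third; for related steps textbooks know this direction, the more downhill the earlier the saddle point, as the Hammond postulate.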